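A: We begin at the reactant end, with `CC(=O)[C@@:9]12[CH:5]=[CH:11][C@@H:2]([CH2:3][CH2:10]1)[C:6](C#N)=[C:1]2C#N`. All its bonds stand as drawn.

B: What are the bridgeheads?

A: C9, which carries the acetyl group, and C2, which carries a hydrogen.

B: And what joins them?

A: Three bridges of two carbons each. C5 and C11 form one, with a double bond between them. C6 and C1 form another, also with a double bond, and each of these two atoms bears a cyano group. C3 and C10 form the third, a saturated one.

B: What does the reaction do to that skeleton?

A: The reaction as drawn is `CC(=O)[C@@:9]12[CH:5]=[CH:11][C@@H:2]([CH2:3][CH2:10]1)[C:6](C#N)=[C:1]2C#N>>CC(=O)[c:9]1[cH:5][cH:11][cH:2][c:6](C#N)[c:1]1C#N.[CH2:3]=[CH2:10]`. C9-C10 and C2-C3 break, and the third bridge leaves as `[CH2:3]=[CH2:10]`. C3-C10 rises to a double bond.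

B: What stays behind?

A: The molecule `CC(=O)c1cccc(C#N)c1C#N`, with a six-membered ring that carries the acetyl group and two cyano groups.

B: And the ring bonds?

A: C9-C5, C9-C1, C11-C2 and C2-C6 are drawn single in the reactant and belong to the arene ring in the product. C5-C11 and C6-C1 are drawn double in the reactant and belong to that ring as well. The step drawn here, read from left to right, is a retro-Diels-Alder loss of an alkene from a bicyclooctadiene to an arene.

B: Which energies and bond orders do we read along the path?

A: What follows is electronic energy at B3LYP-D3(BJ)/def2-SVP in the gas phase wherever nothing else is named, with each barrier counted from the minimum at the reactant end of the path. Bond orders are Wiberg bond orders in the IAO basis.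

B: How long are C9-C10 and C2-C3 near the reactant end?

A: At 2% of the stretch of the path in which the bonds change the electronic energy at B3LYP-D3(BJ)/def2-SVP in the gas phase is 5.6 kcal/mol above the minimum at the reactant end of the path, with C9-C10 at 1.74 Å (bond order 0.85), C2-C3 at 1.62 Å (0.92).

B: Where does the transition state lie?

A: The transition state lies at 46% of the stretch of the path in which the bonds change.

B: How high is the barrier?

A: The calculation gives a barrier of 27.7 kcal/mol in electronic energy above the minimum at the reactant end of the path at B3LYP-D3(BJ)/def2-SVP in the gas phase. Beside it stands a barrier of 34.8 kcal/mol in electronic energy above the minimum at the reactant end of the path at ωB97M-V/def2-TZVP//B3LYP-D3(BJ)/def2-SVP in the gas phase.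

B: How far have the bond changes come there?

A: Judged by how far the bond changes have come at the transition state, 52% on average (under 40% early, over 60% late), the transition state is central; the per cent of the stretch says where it lies on the way, which is another measure. The path runs in one stage.

B: How long are C9-C10 and C2-C3 at the close of the stretch?

A: At 98% of the stretch of the path in which the bonds change the electronic energy at B3LYP-D3(BJ)/def2-SVP in the gas phase is 9.4 kcal/mol above the minimum at the reactant end of the path, with C9-C10 at 2.65 Å (bond order 0.05), C2-C3 at 2.60 Å (0.06). At 98% of that stretch the path is not yet at its end: the energy there lies 13.0 kcal/mol above the minimum at the product end of the path. The step has a reaction energy in electronic energy between the minima at the two ends of the path at B3LYP-D3(BJ)/def2-SVP in the gas phase that comes to -3.6 kcal/mol.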